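`C[Si-:8](C)[S@H+:2]C1(C2CC2)CC1>>C[SiH:8](C)[S:2]C1(C2CC2)CC1`

`COCC1([S@@H+:2][Si-:8](C)C)CC1>>COCC1([S:2][SiH:8](C)C)CC1`

Each of the two reactions drawn here, read from left to right, is a shift of a hydrogen from sulfur to silicon in the Lewis adduct of a silylene with a single thiol molecule, the second half of the insertion into the S-H bond, computed in the gas phase.

In both reactions the reacting core is the same: a silicon atom, Si8, carries two methyl groups and a formal negative charge, and it is bonded to a sulfur atom, S2, which carries a formal positive charge and the hydrogen H2. The remaining substituent on S2 is, in both reactions, a carbon of a three-membered carbon ring. The S2-H2 bond breaks and the Si8-H2 bond forms, while Si8 and S2 stay bonded to each other. The two molecules differ in one group, and that group stands on the ring carbon attached to S2, next to a reacting atom, so it is bonded to no atom that gains or loses a bond. In the cyclopropyl member this group is a second three-membered carbon ring, joined through one of its carbons. In the methoxymethyl member it is a methylene carbon bearing an oxygen, and that oxygen bears a methyl group. Each product has no formal charges: its silicon bears two methyl groups and H2, and S2 links that silicon to the substituted ring carbon.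

A gap is called only where it is larger than 1.0 kcal/mol; both kinds of energy rest on the geometries computed at B3LYP-D3(BJ)/def2-SVP, and the harmonic frequencies are computed there too; either member's barrier starts from the reactant at its lowest located minimum; the level B3LYP-D3(BJ)/def2-SVP and the gas phase apply to every barrier here; the free energies are for 298.15 K, each molecule taken as an ideal gas at 1 atm.

The cyclopropyl member's barrier stands at 10.9 kcal/mol and the methoxymethyl member's at 9.9 kcal/mol in electronic energy: the two lie 1.0 kcal/mol apart, too close to call.

For the cyclopropyl member the barrier in free energy is 8.9 kcal/mol, for the methoxymethyl member it is 7.3 kcal/mol; the gap is 1.6 kcal/mol, and the lower barrier is the methoxymethyl member's.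

The change from electronic energy to free energy moves the cyclopropyl member's barrier by -2.0 kcal/mol and the methoxymethyl member's by -2.6 kcal/mol; taken as the methoxymethyl member's barrier less the cyclopropyl member's, the gap is -1.0 kcal/mol in electronic energy and -1.6 kcal/mol in free energy, a move of 0.6 kcal/mol.

Over 157 counted pairs, made of 136 reactions of this class, the same change of the kind of energy moves a barrier by 2.2 kcal/mol in the median and a pair's gap by 0.3 kcal/mol, sizes without sign; eight of ten gaps move by 0.8 kcal/mol or less; 58 of the pairs have a gap that is called in electronic energy: in free energy the order is kept in 45 of these, turned round in none and too close to call in 13; the class's count takes in this pair too.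

Where a further pair of the class comes in, what the gap is in electronic energy serves as the estimate in free energy, and eight of ten stay within 0.8 kcal/mol of that; the barriers themselves move at least twice as far: 2.2 kcal/mol in the median against 0.3 kcal/mol; none of these numbers says how accurate the harmonic treatment is.

Here the gap moves by 0.6 kcal/mol, which is within the allowance of 0.8 kcal/mol; too close to call in electronic energy, the pair's order is called in free energy: the methoxymethyl member has the lower barrier.

How often such an estimate holds was counted on some computed cases of the class; for further cases it may hold less often.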